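`O[CH2:5]O.N=[C:6]=[N:1]CN`

The forecaster thought first of a ring of four atoms, C5, H5, N1 and C6. It reasoned that an addition of this shape should cost a great deal of energy when the bond to hydrogen is a plain one.

What do the drawn structures say? The reactants are `O[CH2:5]O` and `N=[C:6]=[N:1]CN`. The product is `[H]/N=[C:6](/[NH:1]CN)[CH:5](O)O`. C5 carries two hydroxyl groups and H5. C6 is the central carbon between two nitrogens, and N1 is the nitrogen that bears the aminomethyl group. Between reactant and product C5-H5 breaks, N1-H5 forms and C5-C6 forms. The reacting atoms form a ring of four atoms at the saddle point.

What would bring the barrier down from the usual height? The forecaster reasoned that the two hydroxyl groups should weaken C5-H5 and should steady positive or radical character on C5. It thought that contacts between the hydroxyl groups and the nitrogens would stabilise the transition state against the separate reactants. To the forecaster C6 was electrophilic and N1 basic, with a lone pair that could take up H5.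

What would keep the barrier up? The forecaster argued that the cumulated unit would have to bend strongly, and that C5 should be a poor acid. It concluded that the barrier should come out below the usual range for such additions.

Where would H5 stand? The forecaster expected the hydrogen to sit roughly in the middle between its two partners. It guessed that C5-H5 would be stretched considerably and that N1-H5 would be partly made. The forecaster judged that the carbon-carbon bond would be incomplete, and it concluded that the transition state should be central.

Bond orders (Wiberg, IAO basis) and IAO charges are ours, at B3LYP-D3(BJ)/def2-SVP on the geometries of the RGD1 data set. The saddle point and the energies are that set's own: electronic energies at B3LYP-D3/TZVP in the gas phase, each side as the set optimised it, each molecule on its own. The set assigned the saddle point to this reaction with a trained classifier, and it reports no path followed from it at a DFT level.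

How long are the two bonds to H5 at the saddle point? The optimised structure has N1-H5 at 1.22 Å at the transition state. On this nitrogen-hydrogen distance: the forecast of 1.30 Å for N1-H5 was 0.08 Å too long, which counts as a hit. The bond on the carbon side appears as C5-H5 at 1.54 Å. The forecast of 1.45 Å for C5-H5 was 0.09 Å too short, which counts as a hit.

How close have the two carbons come? The same structure shows C5-C6 at 2.27 Å, and the bond orders give C5-C6 with a bond order of 0.26. Beside it stands the other new bond: the bond order of N1-H5 at the transition state, 0.48, is larger than that of C5-C6, 0.26. The bond within the cumulated unit is found as N1-C6 with a bond order of 1.58 at the transition state.

How far has each bond changed? For the breaking bond, C5-H5 has made 71% of its change in bond order. For the two new ones, N1-H5 has made 54% of its change in bond order, and C5-C6 has made 28% of its change in bond order. Over all of them, on average the three forming and breaking bonds stand at 51% of their change in bond order. As to where that places the saddle point, the blind forecast that the transition state would be central holds: this is a central transition state.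

How do the two sides compare in energy? The calculation finds a reaction energy of -21.8 kcal/mol. The way back has a reverse barrier of 97.1 kcal/mol above the product.

How high is the forward climb? It comes out as a barrier of 75.2 kcal/mol above the separate reactants. Set against that figure, the blind forecast of 66.0 kcal/mol for the barrier was 9.2 kcal/mol too low.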